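`CC(C)[C:6](/[CH:9]=[CH:1]\[CH:4]=[CH2:7])=[C:5]=O`

Study notes on one saddle point at several levels. The isopropyl group sits on C6, right next to C5. C5 is the ketene carbon, double-bonded to both C6 and its oxygen. The other substituent on C6 is the open chain through C9, C1 and C4, and it ends in a methylene end at C7. C9, C1 and C4 each carry one hydrogen. The reaction as drawn: `CC(C)[C:6](/[CH:9]=[CH:1]\[CH:4]=[CH2:7])=[C:5]=O>>CC(C)[C:6]1=[CH:9][CH:1]=[CH:4][CH2:7][C:5]1=O`. Read from C5, the chain runs C6, C9, C1, C4, C7, six carbons in all, so a bond between C5 and C7 closes a ring of six. As drawn, from left to right, this step is a six-electron ring closure of a dienylketene to a cyclohexa-2,4-dienone.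

Going through the drawn bonds: C5-C7 forms as the one new bond. C5-C6 drops to a single bond, C6-C9 rises to a double bond, and C9-C1 drops to a single bond. C1-C4 rises to a double bond and C4-C7 drops to a single bond. The oxygen stays on C5.

The saddle point and the minima on both sides were optimised at B3LYP-D3(BJ)/def2-SVP, and every other level here is a single point on those geometries. How high is the barrier of this step? How far does that number differ from level to level? And how far does the reaction energy differ? What follows is electronic energy at B3LYP-D3(BJ)/def2-SVP in the gas phase wherever nothing else is named, with each barrier counted from the reactant at its lowest located minimum.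

Shifts come first, starting with the dispersion term itself: at B3LYP-D3(BJ)/def2-SVP, in electronic energy, the D3(BJ) dispersion term lowers the barrier, counted from the reactant at its lowest located minimum, by 1.8 kcal/mol. Now a change of basis set alone: going from B3LYP-D3(BJ)/def2-SVP to B3LYP-D3(BJ)/6-31G(d)//B3LYP-D3(BJ)/def2-SVP, in electronic energy in the gas phase, moves the barrier, counted from the reactant at its lowest located minimum, by 0.6 kcal/mol, which counts as about the same. Keeping the basis set and changing the functional: going from B3LYP-D3(BJ)/def2-SVP to PBE0-D3(BJ)/def2-SVP//B3LYP-D3(BJ)/def2-SVP, in electronic energy in the gas phase, moves the barrier, counted from the reactant at its lowest located minimum, by 0.9 kcal/mol, which counts as about the same. Now functional and basis set both change: going from B3LYP-D3(BJ)/def2-SVP to ωB97M-V/def2-TZVP//B3LYP-D3(BJ)/def2-SVP, in electronic energy in the gas phase, raises the barrier, counted from the reactant at its lowest located minimum, by 2.7 kcal/mol. The same kind of double change applies to the remaining level: going from B3LYP-D3(BJ)/def2-SVP to ωB97X-D/6-311+G(d,p)//B3LYP-D3(BJ)/def2-SVP, in electronic energy in the gas phase, raises the barrier, counted from the reactant at its lowest located minimum, by 2.8 kcal/mol.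

Now the barriers themselves, in the same order, with the geometry's own level in front. On the geometries optimised at B3LYP-D3(BJ)/def2-SVP, the saddle point's and those of the minima on both sides, the barrier in electronic energy above the reactant at its lowest located minimum in the gas phase comes to 10.4 kcal/mol at B3LYP-D3(BJ)/def2-SVP, 12.2 kcal/mol at B3LYP/def2-SVP, 9.8 kcal/mol at B3LYP-D3(BJ)/6-31G(d), 9.5 kcal/mol at PBE0-D3(BJ)/def2-SVP, 13.1 kcal/mol at ωB97M-V/def2-TZVP and 13.2 kcal/mol at ωB97X-D/6-311+G(d,p).

Now the reaction energies, again in that order of levels. The step carries a -29.6 kcal/mol reaction energy in electronic energy between the separate, relaxed molecules of the two sides at B3LYP-D3(BJ)/def2-SVP in the gas phase. Next comes a -28.1 kcal/mol reaction energy in electronic energy between the separate, relaxed molecules of the two sides at B3LYP/def2-SVP//B3LYP-D3(BJ)/def2-SVP in the gas phase, and then a -30.4 kcal/mol reaction energy in electronic energy between the separate, relaxed molecules of the two sides at B3LYP-D3(BJ)/6-31G(d)//B3LYP-D3(BJ)/def2-SVP in the gas phase. The next entry is a -34.0 kcal/mol reaction energy in electronic energy between the separate, relaxed molecules of the two sides at PBE0-D3(BJ)/def2-SVP//B3LYP-D3(BJ)/def2-SVP in the gas phase. The closing pair is a -30.1 kcal/mol reaction energy in electronic energy between the separate, relaxed molecules of the two sides at ωB97M-V/def2-TZVP//B3LYP-D3(BJ)/def2-SVP in the gas phase and a -30.4 kcal/mol reaction energy in electronic energy between the separate, relaxed molecules of the two sides at ωB97X-D/6-311+G(d,p)//B3LYP-D3(BJ)/def2-SVP in the gas phase.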